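Take `O[CH:7]([OH:9])[CH:3]=[CH2:6]>>O/[CH:7]=[CH:3]/[CH2:6][OH:9]`: which bonds have to be made and broken? C6-O9 has to form and C7-O9 has to break. This step is classed by the bonds that change in it: a carbon-oxygen bond forms, a carbon-oxygen bond breaks, a carbon-carbon single bond becomes a double bond and a carbon-carbon double bond becomes a single bond; the other members are steps that start from one molecule, taken from two public data sets and computed anew, that share this pattern. For the class it counts which bonds change and which of them share an atom, nothing else in the molecule; no member has more than 10 non-hydrogen atoms.

What is the reactant? You have a chain of three carbons, with C7 at one end, C3 in the middle and C6 at the other end. C7 is a saturated carbon: it bears two hydroxyl groups, O9 being the oxygen of one of them, and one hydrogen. C3 bears one hydrogen and is joined to C6 by a double bond, and C6 is a methylene end with two hydrogens. Reactant and product are isomers, and neither carries a formal charge. Where does O9 end up? On C6, at the opposite end of the chain. At the saddle point, C7, C3, C6 and O9 are the reacting atoms, and they form a ring of four atoms. In the same step, C6-C3 drops to a single bond and C7-C3 rises to a double bond. What is new in the product? C6 is now a methylene carbon bearing the hydroxyl group of O9, and C7 is a carbon of the double bond, bearing the remaining hydroxyl group and one hydrogen, with that hydroxyl group and C6 drawn trans.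

One level throughout, B3LYP-D3(BJ)/def2-SVP, geometries and harmonic frequencies included; 298.15 K, an ideal gas at 1 atm; in this class one molecule passes through the saddle point; each barrier is taken from the minimum at the reactant end of the path. To the electronic barrier are added the changes in zero-point energy and thermal enthalpy and the entropy term, which is minus the temperature times the change in entropy. In free energy the barrier of this step reads 65.4 kcal/mol, in electronic energy 67.8 kcal/mol: they differ by the correction, -2.4 kcal/mol. 284 of this class's steps give a median correction of -2.2 kcal/mol; their middle four fifths span -3.3 kcal/mol to -0.7 kcal/mol; the step told here lies inside that range. The rule to carry over: electronic barrier less 2.2 kcal/mol gives the barrier in free energy, within 1.5 kcal/mol for at least four in five counted steps. Here: 65.6 kcal/mol with the median correction, 65.4 kcal/mol by the calculation: 0.2 kcal/mol apart, inside the margin.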